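The reactant end of the path holds two molecules. The reaction as drawn is `O=[C:5]=[C:7](F)F.CC(C)([N+](=O)[O-])[C:4]#[CH:3]>>CC(C)([N+](=O)[O-])[C:4]1=[CH:3][C:7](F)(F)[C:5]1=O`. One partner is a ketene: C5 carries the oxygen and a double bond to C7, and C7 carries two fluorine atoms. The other partner is a terminal alkyne: C3 carries the hydrogen, C4 is joined to C3 by the triple bond, and C4 also carries a carbon atom with two methyl groups and a nitro group. As drawn, from left to right, this step is a [2+2] cycloaddition of a ketene with an alkyne to a cyclobutenone.

Reading across the arrow, two bonds form: C7-C3 and C5-C4. C7-C5, double in the ketene, drops to a single bond. C4-C3, triple in the alkyne, stands as a double bond on the right-hand side. The product holds a four-membered ring with a ketone group in it. C5 keeps its oxygen, C7 keeps both fluorines, C3 keeps its hydrogen, and C4 keeps the carbon with the nitro group. Each end of the ketene thus finds a partner at one end of the alkyne: C5 goes to C4 and C7 goes to C3. What is open is where on the path the transition state stands, how high it stands, and how the two new bonds change relative to each other.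

To follow the path in numbers, two conventions are needed. The level is B3LYP-D3(BJ)/def2-SVP in the gas phase, the energies are given in electronic energy and a barrier is counted from the complex of the two partners, unless something else is named. By bond order is meant the Wiberg bond order in the IAO basis. The atoms to look at are C3, C4, C5 and C7. 1% of the way along the stretch of the path in which the bonds change, the electronic energy at B3LYP-D3(BJ)/def2-SVP in the gas phase lies 5.1 kcal/mol above the complex of the two partners; C7-C3 measures 2.89 Å (bond order 0.02), C5-C4 measures 2.43 Å (0.09).

Where along the way does the transition state lie? The transition state comes at 18% of the stretch of the path in which the bonds change. How far have the two forming bonds changed at that point? At the transition state the two forming bonds stand, on average, at 21% of their change in bond order; under 40% counts as early and over 60% as late, so it is early; the per cent of the stretch measures something else, the place on the way.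

How high is the transition state? The calculation finds a barrier of 8.5 kcal/mol at B3LYP-D3(BJ)/def2-SVP in the gas phase, in electronic energy, above the complex of the two partners. Beside it stands a barrier of 10.9 kcal/mol at ωB97M-V/def2-TZVP//B3LYP-D3(BJ)/def2-SVP in the gas phase, in electronic energy, above the complex of the two partners.

Do C7-C3 and C5-C4 change together, or one after the other? Along the path C7-C3 lags behind C5-C4. Which of the two has come further at the transition state? At the transition state, C5-C4 is further along than C7-C3. Bond by bond, C5-C4 is half changed at 24% of the stretch of the path in which the bonds change, and C7-C3 is half changed at 66% of that stretch. The path runs in two stages through a single transition state, with no minimum between them.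

The four ring atoms C3, C4, C5 and C7 are the ones to look at again. 76% of the way along the stretch of the path in which the bonds change, the electronic energy at B3LYP-D3(BJ)/def2-SVP in the gas phase lies 9.8 kcal/mol below the complex of the two partners; C7-C3 measures 2.10 Å (bond order 0.61), C5-C4 measures 1.52 Å (0.89). The path goes on beyond the point at 76% of that stretch: the energy there is still 61.0 kcal/mol above the minimum at the product end of the path. The step as a whole has a -70.8 kcal/mol reaction energy at B3LYP-D3(BJ)/def2-SVP in the gas phase, in electronic energy, between the minima at the two ends of the path.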